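`C/[CH:4]=[CH:3]/CC#N.CC(C)[C:6](=[O:1])[O:10][OH:2]>>C[C@@H:4]1[C@@H:3](CC#N)[O:2]1.CC(C)[C:6]([OH:1])=[O:10]`

`C/[CH:4]=[CH:3]/C.CC(C)[C:6](=[O:1])[O:10][OH:2]>>C[C@@H:4]1[C@@H:3](C)[O:2]1.CC(C)[C:6]([OH:1])=[O:10]`

Taken from left to right as drawn, the one reaction is an epoxidation of an alkene by a peracid (the Prilezhaev reaction) and so is the other.

Both reactions have the same peracid on the left-hand side, with an isopropyl group on C6, and the same carboxylic acid on the right-hand side. In each, the peracid stands beside an alkene with its double bond between C3 and C4, and C4 carries a methyl group. Next to the acid on the right-hand side stands an epoxide. The epoxide is a three-membered ring of two carbons and one oxygen. The bond changes are the same in both reactions. The new bonds are C4-O2 and C3-O2, which close the ring, and H2-O1, which gives the acid its hydroxyl group. O2-H2 and O2-O10 are gone. C4-C3 drops to a single bond, O10-C6 rises to a double bond, and C6-O1 drops to a single bond. The one group that is changed stands on C3: a cyanomethyl group in the cyanomethyl member, a methyl group in the methyl member. On the left-hand side, C3 is an alkene carbon; on the right-hand side, it is a carbon of the epoxide ring. In the cyanomethyl member, a methylene carbon separates the cyano group from C3.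

A difference of 1.0 kcal/mol or less is too close to call; above that, the lower reaction energy is the more negative or less positive one; a reaction energy is, for both members, the difference between the separate, relaxed molecules of the two sides, left-hand side subtracted from right-hand side; reactants and products keep the structures optimised at B3LYP-D3(BJ)/def2-SVP, at whichever level their energy is computed; gas phase and electronic energy are common to the four reaction energies.

Taken at M06-2X/def2-TZVP, the reaction energy is -53.9 kcal/mol in the cyanomethyl member's case and -55.1 kcal/mol in the methyl member's; the methyl member's reaction energy is the lower of the two, by 1.2 kcal/mol.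

At ωB97M-V/def2-TZVP the cyanomethyl member shows a reaction energy of -50.8 kcal/mol, the methyl member one of -51.8 kcal/mol; with a difference of 1.0 kcal/mol no lower member is named.

Subtracting the cyanomethyl member's reaction energy from the methyl member's gives the energy of a formal exchange: the methyl member's reaction forwards, the cyanomethyl member's backwards.

Between M06-2X/def2-TZVP and ωB97M-V/def2-TZVP the shifts in reaction energy are +3.1 kcal/mol for the cyanomethyl member, +3.3 kcal/mol for the methyl member; the difference was -1.2 kcal/mol and becomes -1.0 kcal/mol: a change of 0.2 kcal/mol.

Within the class (570 counted pairs from 412 reactions), a reaction energy shifts by 3.1 kcal/mol in the median, a difference by 0.1 kcal/mol (sizes only); eight in ten differences change by 0.4 kcal/mol at most; a lower member can be named at M06-2X/def2-TZVP in 315 pairs: at ωB97M-V/def2-TZVP the same member is lower in 292, the other in none, and the call is too close in 23; this pair is part of that count.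

For one more pair from the class, the difference at ωB97M-V/def2-TZVP can be put equal to the one at M06-2X/def2-TZVP, a rule that is off by 0.4 kcal/mol or less eight times out of ten; in 292 of the 315 ranked pairs the lower member stays the same; for a single reaction energy the median shift is 3.1 kcal/mol, two times the difference's 0.1 kcal/mol or more; what is measured is the change of level, not the error of either level.

This pair's own difference changes by 0.2 kcal/mol between the two settings, within the rule's 0.4 kcal/mol; and a ranking is possible at M06-2X/def2-TZVP (the methyl member lower) but not at ωB97M-V/def2-TZVP.

How often such an estimate holds was counted on some computed cases of the class; for further cases it may hold less often.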